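Start at the fluorine on the far end of this molecule: `Fc1ccc(-n2n[cH:3][c:2]3c2nc[cH:9][c:6]3-[c:4]2[c:5]([NH:1]C3CC3)ncn[cH:7]2)cc1`. It sits on a benzene ring, opposite that ring's link to a nitrogen of the pyrazole. The pyrazole is fused to a pyridine, the two sharing C2 and its neighbouring carbon, and H3 stands on the pyrazole carbon attached to C2. Step from C2 to C6 on the pyridine, and the path leaves the bicycle through C6-C4 for a pyrimidine carrying a cyclopropylamino group. That single bond is the moving part.

No bond forms or breaks: this is a turn about the bond that joins two aromatic rings, through the flat form. Around C6-C4, C2 belongs to a fused ring, C9 bears a hydrogen, C5 bears a nitrogen substituent and C7 bears a hydrogen. In the flat form C2 lines up with C7, and C9 with C5. The source of both geometries and energies is a neural network potential named OrbMol v2.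

The forecaster, given only the drawing and the motion, took the pyrazole carbon bearing H3 as a peri-like group and judged that the pyrazole ring splayed its hydrogen away, making it less intrusive than a true peri hydrogen. This flat form was rated the better of the pair of planar arrangements, as it paired the bulky amino group with the small H9, yet it still held a pair of crowded contacts, with the amino nitrogen and H1 pressing on H9 while H3 and H7 collided across the bay. The amino group was thought to keep its alkyl side near the ring nitrogen, leaving H1 pointing toward the other ring, where in the twisted minimum it could rest over the pi face near C2 and C6. That weak attraction was lost on flattening and added a little to the barrier, while the conjugation regained between the electron-poor rings offset only a little of the cost. The start was pictured as strongly twisted but short of perpendicular, with just a single true ortho substituent and a splayed peri hydrogen pushing the rings apart. The barrier was judged moderate, eased by bending at the amino group and the inter-ring bond.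

Now the calculation, energies first.

The scale is gas-phase electronic energy, from the starting minimum, if nothing else is said. The passage costs an 11.3 kcal/mol barrier in electronic energy. The path started from one starting conformer. For the barrier in electronic energy the forecast was 7.5 kcal/mol, 3.8 kcal/mol too low. The same passage carries a barrier of 12.5 kcal/mol in free energy at 298 K, low modes after Grimme. The end minus the start comes to 0.3 kcal/mol in electronic energy, and the two count as level. In free energy at 298 K the end lies at 0.2 kcal/mol against the start. The potential stands in for ωB97M-V in def2-TZVPD.

Then the geometry, read along the turn. The twist of one ring against the other moves from about 50° through 7° at the top to about 55°. On the twist at the start the forecaster offered 60°, which is about 10° too wide. The torsion C2-C6-C4-C5 is 172° at the top. Watch the hydrogens across the gap between the rings. At the top, where C2 meets C7, H3···H7 is down to 1.87 Å. At the top, where C9 meets C5, H9···H1 is down to 1.71 Å. Last, look at the hinge. C6-C4 stays at 1.48 Å throughout. The angle C6-C4-C5 reads 127° at the top, against 123° at the outset and 123° at the finish. Only this passage was computed, not the one that brings C2 past C5.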